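`C[c:2]1[n:3][n:7](-c2cccc(OC(F)(F)F)c2)[c:6](=O)[o:5]1`

Look at what sits around the ring before anything else. C2 carries a methyl group and is bonded to N3 and O5. N7 carries an aryl ring with a trifluoromethoxy group, and it is bonded to N3 and C6. C6 carries the carbonyl oxygen and closes the ring through O5. The ring as drawn has five members. Here is the step you are asked to read: `C[c:2]1[n:3][n:7](-c2cccc(OC(F)(F)F)c2)[c:6](=O)[o:5]1>>C[C:2]#[N+:3][N-:7]c1cccc(OC(F)(F)F)c1.O=[C:6]=[O:5]`. The step drawn here, read from left to right, is a loss of carbon dioxide from a 1,3,4-oxadiazol-2(3H)-one to a nitrile imine. Two bonds break, C2-O5 and N7-C6, and no new bond forms. On the right you get carbon dioxide from C6, O5 and the carbonyl oxygen, and a chain of C2, N3 and N7 that still holds the methyl group and the aryl ring.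

Before any numbers, what would you expect from these structures? The forecaster expected a single stage through one transition state. The forecaster reasoned that C2-O5 should stretch first and N7-C6 should follow. Stretching C2-O5 should push electron density onto O5 for the carbonyl at C6 to accept, and N3 should prop up C2 with its lone pair. N7-C6 was thought to hold on longer because of its amide-type partial double-bond character. The forecaster judged the step endothermic on electronic energy, so it concluded that the transition state should sit late. The forecaster reasoned that the ring would give up its cyclic delocalisation and two sigma bonds, and it expected carbon dioxide and the triple bond to repay part of that. The forecaster also guessed a height for the barrier from that balance.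

Now walk the path with me. Unless something else is named, an energy here is an electronic energy at B3LYP-D3(BJ)/def2-SVP in the gas phase, and a barrier is counted from the minimum at the reactant end of the path. Bond orders are Wiberg bond orders in the IAO basis. Where does the transition state lie? The transition state comes at 55% of the stretch of the path in which the bonds change. The blind forecast that the transition state would be late holds: judged by how far the bond changes have come, the transition state is late. Turn to C2-O5 and N7-C6 at that saddle point: at 55% of the stretch of the path in which the bonds change the electronic energy at B3LYP-D3(BJ)/def2-SVP in the gas phase is 53.8 kcal/mol above the minimum at the reactant end of the path, with C2-O5 at 2.28 Å (bond order 0.15), N7-C6 at 1.77 Å (0.52). The climb comes out as a barrier in electronic energy above the minimum at the reactant end of the path at B3LYP-D3(BJ)/def2-SVP in the gas phase that comes to 53.8 kcal/mol. Beside it stands a barrier in electronic energy above the minimum at the reactant end of the path at ωB97M-V/def2-TZVP//B3LYP-D3(BJ)/def2-SVP in the gas phase that comes to 59.3 kcal/mol. The blind forecast of 39.0 kcal/mol for the barrier in electronic energy above the minimum at the reactant end of the path at B3LYP-D3(BJ)/def2-SVP in the gas phase lies 14.8 kcal/mol under the calculated value.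

Do the two breaking bonds change together or one after the other? C2-O5 reaches half of its change at 30% of the stretch of the path in which the bonds change, and N7-C6 reaches half of its change at 51% of that stretch. At the transition state, N7-C6 is less advanced than C2-O5. The blind forecast that C2-O5 would change before N7-C6 along the path has the numbers leaning in its favour: they put C2-O5 ahead, though not by enough on every measure for a firm call. Now the shape of the path. The forecast that the path would run in one stage holds: the path has a single stage.

Next take C2-O5 and N7-C6 once more: at 97% of the stretch of the path in which the bonds change the electronic energy at B3LYP-D3(BJ)/def2-SVP in the gas phase is 45.3 kcal/mol above the minimum at the reactant end of the path, with C2-O5 at 2.73 Å (bond order 0.01), N7-C6 at 2.23 Å (0.14). Mind you, the point at 97% of that stretch is not the path's end: its energy stands 8.0 kcal/mol above the minimum at the product end of the path. The calculation gives a reaction energy of 37.3 kcal/mol in electronic energy between the minima at the two ends of the path at B3LYP-D3(BJ)/def2-SVP in the gas phase.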